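Question: how high is the barrier for the exo addition of `C=C(C)[N+](=O)[O-]` to `N#Cc1ccoc1`, and what does that figure depend on?

Begin with the structures as drawn. In the furan `N#C[c:9]1[cH:6][cH:7]o[cH:2]1`, C2 and C7 are the two ring carbons next to the ring oxygen, C9 carries the cyano group, and C6 carries a hydrogen. In the alkene `C[C:3]([N+](=O)[O-])=[CH2:1]`, C3 carries both the methyl group and the nitro group, while C1 is a plain methylene end. Two bonds form: C7-C1 forms and C2-C3 forms. C1-C3 drops to a single bond, and so do C7-C6 and C9-C2, while C6-C9 rises to a double bond. The reacting atoms make up a ring of six atoms at the transition state, and the approach is exo. In the product `C[C@@:3]1([N+](=O)[O-])[CH2:1][C@H:7]2[CH:6]=[C:9](C#N)[C@@H:2]1O2` the former ring oxygen bridges C2 and C7, and C3 has become a quaternary centre.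

From the structures alone a forecaster weighed help against hindrance. The forecaster reasoned that the nitro group draws density out of the alkene and should ease the addition. It reasoned that the cyano group takes density from the furan, which should work against the addition. The forecaster thought that the furan must also give up its cyclic stabilisation on the way. For the reaction energy, the forecaster argued that trading pi bonds for two sigma bonds should release energy, but that the lost stabilisation and the bridged product with its quaternary carbon should limit the release.

Now a convention is needed: unless something else is named, an energy here is an electronic energy at ωB97M-V/def2-TZVP on geometries from B3LYP-D3(BJ)/def2-SVP in the gas phase, and a barrier is counted from the separated molecules. For this saddle point the calculation gives a 20.8 kcal/mol barrier in electronic energy above the separated molecules at ωB97M-V/def2-TZVP//B3LYP-D3(BJ)/def2-SVP in the gas phase. On the height of the climb, the blind forecast of 22.0 kcal/mol for the barrier in electronic energy above the separated molecules at ωB97M-V/def2-TZVP//B3LYP-D3(BJ)/def2-SVP in the gas phase lies 1.2 kcal/mol over the calculated value and counts as a hit. The product side comes out with a -14.7 kcal/mol reaction energy in electronic energy between the separate, relaxed molecules of the two sides at ωB97M-V/def2-TZVP//B3LYP-D3(BJ)/def2-SVP in the gas phase. The blind forecast of -12.0 kcal/mol for the reaction energy in electronic energy between the separate, relaxed molecules of the two sides at ωB97M-V/def2-TZVP//B3LYP-D3(BJ)/def2-SVP in the gas phase lies 2.7 kcal/mol over the calculated value.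

The same saddle point carries other figures once the level of theory is changed: on the geometries optimised at B3LYP-D3(BJ)/def2-SVP, the saddle point's and those of the minima on both sides, the barrier in electronic energy above the separated molecules in the gas phase comes to 16.8 kcal/mol at B3LYP-D3(BJ)/def2-SVP, 25.5 kcal/mol at B3LYP/6-31G(d), 17.8 kcal/mol at M06-2X/6-311+G(d,p), 16.4 kcal/mol at PBE0-D3(BJ)/def2-TZVP and 20.8 kcal/mol at ωB97M-V/def2-TZVP. Each can be referred to the level of the geometry. Set against B3LYP-D3(BJ)/def2-SVP, B3LYP/6-31G(d)//B3LYP-D3(BJ)/def2-SVP raises the barrier, counted from the separated molecules, by 8.7 kcal/mol, both in electronic energy in the gas phase. Set against B3LYP-D3(BJ)/def2-SVP, M06-2X/6-311+G(d,p)//B3LYP-D3(BJ)/def2-SVP moves the barrier, counted from the separated molecules, by 1.0 kcal/mol, which counts as about the same, both in electronic energy in the gas phase. Set against B3LYP-D3(BJ)/def2-SVP, PBE0-D3(BJ)/def2-TZVP//B3LYP-D3(BJ)/def2-SVP moves the barrier, counted from the separated molecules, by 0.4 kcal/mol, which counts as about the same, both in electronic energy in the gas phase.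

What surrounds the molecules is the remaining thing to vary. Going from the gas phase to a conductor-like polarizable continuum model of toluene at B3LYP-D3(BJ)/def2-SVP, in electronic energy, moves the barrier, counted from the separated molecules, by 0.6 kcal/mol, which counts as about the same. Going from the gas phase to the SMD (solvation model based on density) continuum model of toluene at B3LYP-D3(BJ)/def2-SVP, in electronic energy, moves the barrier, counted from the separated molecules, by 0.4 kcal/mol, which counts as about the same. Going from the gas phase to a conductor-like polarizable continuum model of acetonitrile at B3LYP-D3(BJ)/def2-SVP, in electronic energy, lowers the barrier, counted from the separated molecules, by 1.3 kcal/mol. Going from the gas phase to the SMD (solvation model based on density) continuum model of acetonitrile at B3LYP-D3(BJ)/def2-SVP, in electronic energy, lowers the barrier, counted from the separated molecules, by 2.1 kcal/mol.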